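`C/[N:8]=[CH:9]/[CH:2]=[CH:7]\[O:3][C:6](=O)c1ccccc1`

The bonds you have to find are N8-C6 and O3-C6, and you find them in this reaction: `C/[N:8]=[CH:9]/[CH:2]=[CH:7]\[O:3][C:6](=O)c1ccccc1>>C[N:8](/[CH:9]=[CH:2]\[CH:7]=[O:3])[C:6](=O)c1ccccc1`. As drawn, from left to right, this step is a 1,5-shift of an acyl group from oxygen to nitrogen. What do you have on the left? It is `C/[N:8]=[CH:9]/[CH:2]=[CH:7]\[O:3][C:6](=O)c1ccccc1`, an open chain of five atoms running from N8 through C9, C2 and C7 to O3, with an imine at the nitrogen end and a benzoate ester at the oxygen end. And on the right? There you have `C[N:8](/[CH:9]=[CH:2]\[CH:7]=[O:3])[C:6](=O)c1ccccc1`, an amide at N8 with an aldehyde at the other end of the chain. Which bond is new on the product side? N8-C6 forms, joining the nitrogen to the acyl carbon. Which one is gone? O3-C6 breaks, and the ester linkage with it. What sits at these atoms? C6 bears a phenyl ring and a carbonyl oxygen on both sides, and N8 bears a methyl group. Now look along the chain, where the drawing changes as well. C9-C2 rises to a double bond, and C7-O3 rises to a double bond. N8-C9 drops to a single bond, and C2-C7 drops to a single bond. You can also read the double bonds' geometry from the drawing: C9 and O3 are cis across C2-C7 on the left, and N8 and C7 are cis across C9-C2 on the right.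

Everything here is at B3LYP-D3(BJ)/def2-SVP in the gas phase, the geometries and harmonic frequencies too; the two reaction energies told here are taken between the reactant and the product, each at its lowest located minimum, as the product side's energy less the reactant side's; throughout this class one molecule becomes another. In electronic energy the reaction energy is -6.1 kcal/mol, with zero-point energy -5.4 kcal/mol: this step's correction comes to +0.7 kcal/mol. The correction is a change in zero-point energy, the energy that every vibration keeps even at absolute zero: as many molecules leave as entered, and what changes is how stiff the vibrations are. For the 14,077 computed steps of whatever class in which one molecule becomes another, the largest with 26 non-hydrogen atoms, the median of the corrections is 0.0 kcal/mol and four in five fall between -0.9 kcal/mol and +1.8 kcal/mol; so a step of no known class is estimated by its electronic reaction energy unchanged, with 1.8 kcal/mol as the margin. Narrowed to this class (156 counted steps) the median correction is +0.8 kcal/mol and four in five fall between +0.3 kcal/mol and +1.3 kcal/mol; this step lies inside that range. On a further step of the class the estimate of the reaction energy with zero-point energy is its electronic reaction energy plus 0.8 kcal/mol, give or take 0.5 kcal/mol, that range's farthest reach from its median; the margins told here describe the correction's spread, not the reaction energy's accuracy. This step by the coarser rule: -6.1 kcal/mol unchanged, against -5.4 kcal/mol from the calculation, a gap of 0.7 kcal/mol, inside that rule's margin of 1.8 kcal/mol. With the class's median instead, -6.1 kcal/mol plus 0.8 kcal/mol makes -5.3 kcal/mol, 0.1 kcal/mol away from the computed -5.4 kcal/mol, inside the class's margin of 0.5 kcal/mol; of the two the class's rule lands nearer.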